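What stands on the reacting atoms as drawn? The ketene `C[CH:9]=[C:6]=O` has C9 double-bonded to C6, and C9 also carries a methyl group and a hydrogen. C6 carries the ketene oxygen as well. In the aldehyde `[O:3]=[CH:2]CC1OCCO1`, C2 is double-bonded to O3 and carries a hydrogen and a methylene group. That methylene group leads on to a dioxolane ring. The product `C[C@@H]1C(=O)O[C@H]1CC1OCCO1` holds a four-membered lactone ring.

Which bonds have to change? Two bonds form, C9-C2 and C6-O3. C9-C6 drops to a single bond, and C2-O3 drops to a single bond.

What would one expect from the structures alone? The forecaster reasoned that C6 should be strongly electrophilic and that O3 should be the natural nucleophile toward that site. The forecaster expected the path to begin with C6-O3 building up, with charge separating across the partners. C9 should swing in to C2 only after that. The forecaster pictured a single transition state with the two bond formations staggered, and it concluded that the path would run in two stages. The forecaster judged that the key bond would be partly made at the saddle point with the ring still open, so it expected a central transition state. The forecaster also reasoned from the uncatalysed pairing of a methyl-substituted partner with an unactivated alkyl aldehyde to a figure for the barrier.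

All of this is reasoning from drawings so far. Three things need checking: how high the climb is, where its top lies, and how the two new bonds share the path. First, what do the numbers mean? For the energies, the level is B3LYP-D3(BJ)/def2-SVP in the gas phase and the energies are given in electronic energy, unless something else is named; a barrier is counted from the complex of the two partners. For the bonds, the bond orders are of Wiberg's kind, in the IAO basis and the charges are IAO charges.

On the climb, what do the two new bonds look like? At 24% of the stretch of the path in which the bonds change the electronic energy at B3LYP-D3(BJ)/def2-SVP in the gas phase is 20.6 kcal/mol above the complex of the two partners, with C9-C2 at 2.47 Å (bond order 0.16), C6-O3 at 1.92 Å (0.28).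

The next thing to ask about is the top. How high is it? The calculation arrives at a barrier of 23.1 kcal/mol in electronic energy above the complex of the two partners at B3LYP-D3(BJ)/def2-SVP in the gas phase. Beside it stands a barrier of 26.1 kcal/mol in electronic energy above the complex of the two partners at ωB97M-V/def2-TZVP//B3LYP-D3(BJ)/def2-SVP in the gas phase. As to the height, the blind forecast of 30.0 kcal/mol for the barrier in electronic energy above the complex of the two partners at B3LYP-D3(BJ)/def2-SVP in the gas phase lies 6.9 kcal/mol over the calculated value.

Where on the path does that top lie? The transition state comes at 36% of the stretch of the path in which the bonds change. The blind forecast that the transition state would be central does not hold: judged by how far the bond changes have come, the transition state is early.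

Past that point the two new bonds are the thing to watch again. What do they look like on the way to the product? At 50% of the stretch of the path in which the bonds change the electronic energy at B3LYP-D3(BJ)/def2-SVP in the gas phase is 19.3 kcal/mol above the complex of the two partners, with C9-C2 at 2.22 Å (bond order 0.55), C6-O3 at 1.54 Å (0.74).

Do the two bonds change together, or one after the other? A fair measure is where each reaches the midpoint of its change. C9-C2 reaches half of its change at 47% of the stretch of the path in which the bonds change; C6-O3 reaches half of its change at 38% of that stretch. The blind forecast that C6-O3 would change before C9-C2 along the path has the numbers leaning in its favour: they put C6-O3 ahead, though not by enough on every measure for a firm call.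

What shape does the whole path take? The forecast that the path would run in two stages does not hold: the path runs in one stage.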